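Notes on `NC(=O)[c:2]1nc[cH:7][n:5][n:9]1.Clc1ccc(C[C:8]#[CH:6])cc1>>NC(=O)[c:2]1nc[cH:7][c:8](Cc2ccc(Cl)cc2)[cH:6]1.[N:5]#[N:9]`, starting with the groups at the reacting atoms. The triazine `NC(=O)[c:2]1nc[cH:7][n:5][n:9]1` carries the carboxamide group on C2, and the ring neighbours of C2 are N9 and the unlabelled ring nitrogen. C7 bears a hydrogen and is bonded to N5, which is bonded to N9. The alkyne `[CH:6]#[C:8]Cc1ccc(Cl)cc1` is terminal: C6 bears a hydrogen, and C8 bears a methylene group linking it to a chlorophenyl ring, with the chlorine para to that methylene.

The step drawn here, read from left to right, is a Diels-Alder reaction of a triazine or pyridazine with an alkyne in which dinitrogen leaves in the same kinetic step. From the saddle point the path followed at this level leads down to the aromatic ring and dinitrogen and passes the bicyclic adduct's geometry without stopping at a minimum.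

In the triazine as drawn, C2 and C7 stand opposite each other in the ring, with N9 and N5 between them on one side. The two alkyne carbons pair up with these atoms: C2-C6 forms, joining the hydrogen-bearing end to the carboxamide-bearing carbon, and C7-C8 forms, joining the methylene-bearing end to the other ring carbon. Two bonds break, C2-N9 and N5-C7, and these release N5 and N9 from the ring as `[N:5]#[N:9]`, where the two nitrogens share a triple bond. C6-C8 is the triple bond of the alkyne and a ring bond of the product. The new ring of `NC(=O)[c:2]1[cH:6][c:8](Cc2ccc(Cl)cc2)[cH:7]cn1` is a pyridine holding C6 and C8 where N9 and N5 stood: C2 now bears the carboxamide group, C8 the chlorophenylmethyl group, and C6 and C7 a hydrogen each.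

Harmonic frequencies, geometries and energies all come from B3LYP-D3(BJ)/def2-SVP, gas phase; both barriers are heights above the separated molecules; throughout this class two molecules meet at the saddle point. A barrier with zero-point energy is the electronic barrier plus the change in the energy that vibrations retain at absolute zero. A barrier of 16.9 kcal/mol with zero-point energy stands beside this step's electronic barrier of 16.1 kcal/mol: the correction is +0.8 kcal/mol. In the 296 steps counted for this class the median correction is +0.8 kcal/mol, four in five from +0.5 kcal/mol to +1.1 kcal/mol; this step's correction lies inside that range. For a further step of the class: its electronic barrier plus 0.8 kcal/mol, margin 0.3 kcal/mol: enough in at least four of five counted steps. Applied here the rule yields 16.9 kcal/mol, the calculation 16.9 kcal/mol; that leaves 0.0 kcal/mol, which is inside the margin.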